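`C[c:8]1[cH:3][cH:1]c(=O)o[cH:4]1.O=[N+]([O-])c1ccc([C:7]#[CH:5])cc1>>C[C:8]1=[CH:3][C@H:1]2C(=O)O[C@@H:4]1[CH:5]=[C:7]2c1ccc([N+](=O)[O-])cc1`

`C[c:8]1[cH:3][cH:1]c(=O)o[cH:4]1.FC(F)(F)[C:7]#[CH:5]>>C[C:8]1=[CH:3][C@@H:1]2C(=O)O[C@H:4]1[CH:5]=[C:7]2C(F)(F)F`

The two reactions drawn here belong to one class: read from left to right, each is a Diels-Alder reaction of a 2-pyrone with an alkyne.

One change between the two structures: the group on C7 of the alkyne. The 4-nitrophenyl member has a benzene ring there, attached to C7 through one ring carbon, with a nitro group on the ring carbon opposite. The trifluoromethyl member has a carbon bearing three fluorines. The alkyne's other end, C5, carries a hydrogen in both members.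

The shared partner is the pyrone, a six-membered ring holding one ring oxygen and a carbonyl carbon. Going round from the carbonyl carbon, the ring runs through C1, C3, C8 and C4 back to the oxygen, and C8 bears a methyl group.

For both members, two bonds form: C1-C7 and C4-C5. No bond breaks as drawn. Inside the pyrone ring, C1-C3 and C8-C4 drop to single bonds, and C3-C8 rises to a double bond. The triple bond C7-C5 is a double bond in the products.

Worth remembering where the changed group stands: directly on C7, an atom that takes on a new bond, and it stays on C7 in the product.

Each product is a bicyclic lactone: two bridgehead carbons joined by three bridges of two atoms each. The bridgeheads are C1 and C4. The bridges are the carbonyl carbon with the ring oxygen, C3 with C8, and C5 with C7.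

Gaps of 1.0 kcal/mol or less are left uncalled; the numbers compared are electronic energies in the gas phase; both members' barriers are counted from the separated molecules; no structure is optimised anew for either level: the geometries are those of B3LYP-D3(BJ)/def2-SVP.

At B3LYP-D3(BJ)/def2-SVP the calculation gives 15.7 kcal/mol for the 4-nitrophenyl member and 15.5 kcal/mol for the trifluoromethyl member; at 0.2 kcal/mol apart the two are too close to call.

At ωB97M-V/def2-TZVP one finds a barrier of 22.3 kcal/mol for the 4-nitrophenyl member and of 19.7 kcal/mol for the trifluoromethyl member: the two lie 2.6 kcal/mol apart, and the trifluoromethyl member has the lower barrier.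

The change from B3LYP-D3(BJ)/def2-SVP to ωB97M-V/def2-TZVP moves the 4-nitrophenyl member's barrier by +6.6 kcal/mol and the trifluoromethyl member's by +4.2 kcal/mol; the gap, the trifluoromethyl member's barrier less the 4-nitrophenyl member's, goes from -0.2 kcal/mol to -2.6 kcal/mol: a move of 2.4 kcal/mol.

For the 533 pairs counted in this class, which 315 reactions make up, the sizes of the moves have these medians: 4.6 kcal/mol for a barrier, 0.6 kcal/mol for a gap; for eight of ten gaps the move is 1.4 kcal/mol or less; 344 of the pairs have a gap that is called at B3LYP-D3(BJ)/def2-SVP: at ωB97M-V/def2-TZVP the order is kept in 251 of these, turned round in 14 and too close to call in 79; the count holds this pair too.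

As for a further pair of this class, what the gap is at B3LYP-D3(BJ)/def2-SVP serves as the estimate at ωB97M-V/def2-TZVP, and 1.4 kcal/mol is what eight of ten keep within; against a gap's 0.6 kcal/mol, a barrier's own median move is 4.6 kcal/mol: twice as much or more; the 1.4 kcal/mol comes from the spread of the gaps' moves and holds nothing of the error of either level.

Here the gap moves by 2.4 kcal/mol and so lies beyond the 1.4 kcal/mol that eight of ten keep; the order of the two is too close to call at B3LYP-D3(BJ)/def2-SVP and called at ωB97M-V/def2-TZVP, with the trifluoromethyl member the lower.

How often such an estimate holds was counted on some computed cases of the class; for further cases it may hold less often.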